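`Br[C:2]([CH:8]=[CH2:1])=[CH2:5].FC(F)[CH:9]=[O:3]`

Six atoms make up the ring in which the bonds change: C1, C8, C2, C5, C9 and O3. The bromo member is drawn as `Br[C:2]([CH:8]=[CH2:1])=[CH2:5].FC(F)[CH:9]=[O:3]>>FC(F)[C@@H:9]1[CH2:5][C:2](Br)=[CH:8][CH2:1][O:3]1`, and the acetoxy member as `CC(=O)O[C:2]([CH:8]=[CH2:1])=[CH2:5].FC(F)[CH:9]=[O:3]>>CC(=O)O[C:2]1=[CH:8][CH2:1][O:3][C@@H:9](C(F)F)[CH2:5]1`. Both take the same aldehyde, `[O:3]=[CH:9]C(F)F`. Two bonds form, C5-C9 and C1-O3. C9-O3 drops to a single bond, and so do C5-C2 and C8-C1, while C2-C8 rises to a double bond.

One group is changed, the one on C2: a bromo group in one member, an acetoxy group in the other. No bond to C2 forms or breaks, yet C2 is a ring atom, bonded directly to C5, one end of a new bond. What has to be known, then? Does this exchange touch the barrier at all, and if it does, by how much? Does it touch the way the two new bonds grow? Where does the step end in each member?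

The barrier comes before anything else, and a number for it needs a convention: unless the sentence names something else, read every energy as electronic energy at ωB97M-V/def2-TZVP on geometries from B3LYP-D3(BJ)/def2-SVP in the gas phase and every barrier as measured from the separated molecules. Between the two members, going from the bromo member to the acetoxy member lowers the barrier in electronic energy above the separated molecules at ωB97M-V/def2-TZVP//B3LYP-D3(BJ)/def2-SVP in the gas phase by 3.0 kcal/mol, from 19.0 kcal/mol to 16.0 kcal/mol.

Now the saddle points. Each transition state is endo, with the difluoromethyl group as reference. Where on the path do they stand? The transition state is early in both members. To speak of the progress of single bonds, a scale is needed: by bond order is meant the Wiberg bond order in the IAO basis, at B3LYP-D3(BJ)/def2-SVP.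

The new bond at C5 stands next to the changed group, and the new bond at O3 stands at the other end of the ring. Which of the two has come further in each member? C5-C9 is further along than C1-O3 at the transition state of the bromo member, and at the transition state of the acetoxy member, C1-O3 is less advanced than C5-C9. And how do the members compare, bond by bond? The two members are about the same in the mean share of their change in bond order that the two forming bonds have made, the share of its change in bond order that C5-C9 has made and the share of its change in bond order that C1-O3 has made, all at the transition state.

That leaves the evenness of the two bonds' growth, a separate matter from their progress. For this the quantity to read is the synchronicity: the synchronicity at the transition state of the acetoxy member, 0.68, is smaller than that at the transition state of the bromo member, 0.79.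

Where does the path come to rest? For the ring products, the reaction energy in electronic energy between the separate, relaxed molecules of the two sides at ωB97M-V/def2-TZVP//B3LYP-D3(BJ)/def2-SVP in the gas phase for the bromo member, -34.7 kcal/mol, is higher than that for the acetoxy member, -35.8 kcal/mol.

A further question is how the pair of barriers looks with the energies of the geometry optimisation itself: the barrier in electronic energy above the separated molecules at B3LYP-D3(BJ)/def2-SVP in the gas phase for the bromo member, 12.9 kcal/mol, is higher than that for the acetoxy member, 10.3 kcal/mol.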